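Look at the reactant `N#[C:8][C@H:3](N)[C:4](=O)[OH:7]` with me and read off what sits where. C3 is the carbon in the middle: it carries a hydrogen, an amino group, the cyano carbon C8 and the carboxyl carbon C4. C4 bears a carbonyl oxygen and the hydroxyl oxygen O7. On the product side you find `N[CH:3]=[C:4]=O` and `N#[C:8][OH:7]`. What has to happen? O7-C8 forms, C3-C8 breaks, C4-O7 breaks, and C3-C4 rises to a double bond. The hydroxyl group leaves C4 and takes the cyano group with it. The reacting atoms C3, C4, O7 and C8 form a ring of four atoms at the transition state.

What would one expect from the drawing alone? The forecaster reasoned that O7 has lone pairs and that C8 of the cyano group should accept them. It therefore expected the oxygen to reach C8 while the bond from C3 to the cyano group would still be whole. The forecaster thought that C3 would release the cyano group only afterwards, with help from the amino lone pair. The forecaster argued that the heavy reorganisation would come behind the arrival of the oxygen, so that the transition state should sit late. The forecaster pictured clearly separated bond events, and it reasoned that one saddle point would be crossed in two stages. The forecaster judged that a four-membered arrangement would give poor overlap, and it thought that the products would pay back too little to keep the barrier from being very high.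

Now walk along the computed path. Two conventions come before anything else: the charges are IAO charges and the bond orders are of Wiberg's kind, in the IAO basis. Also, energies are given in electronic energy at B3LYP-D3(BJ)/def2-SVP in the gas phase, unless something else is named, and a barrier is counted from the minimum at the reactant end of the path.

Where do the atoms stand at the start of the stretch? Keep your eye on the distance between the hydroxyl oxygen and the cyano carbon: at 3% of the stretch of the path in which the bonds change the electronic energy at B3LYP-D3(BJ)/def2-SVP in the gas phase is 28.0 kcal/mol above the minimum at the reactant end of the path, with O7-C8 at 2.15 Å (bond order 0.06), C3-C8 at 1.47 Å (1.00), C4-O7 at 1.44 Å (0.97).

What should you look at next? Take the same three bonds again, this time at the top of the profile. There, at 46% of that stretch the energy is 85.5 kcal/mol, with O7-C8 at 1.55 Å (bond order 0.67), C3-C8 at 1.58 Å (0.79), C4-O7 at 2.04 Å (0.28). Compare the two sets of lengths and bond orders yourself, bond by bond.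

Where on the path is this top? The transition state lies at 46% of the stretch of the path in which the bonds change. On the position of the saddle point, the blind forecast that the transition state would be late does not hold: judged by how far the bond changes have come, the transition state is central.

Which of the three bonds has come furthest there? In the optimised saddle point, at the transition state, C4-O7 is further along than C3-C8. You can also ask where each of these two passes its midpoint: C4-O7 is half changed at 30% of the stretch of the path in which the bonds change, and C3-C8 is half changed at 68% of that stretch.

And the new bond to oxygen against the bond that holds the cyano group? Turning to the sequence: the blind forecast that O7-C8 would change before C3-C8 along the path holds: along the path C3-C8 lags behind O7-C8.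

Does the profile break into parts? The forecast that the path would run in two stages does not hold: the path runs in one stage.

How high is the climb? The path's own top corresponds to a barrier of 85.5 kcal/mol in electronic energy above the minimum at the reactant end of the path at B3LYP-D3(BJ)/def2-SVP in the gas phase. A single-point energy on the same geometries yields a barrier of 87.0 kcal/mol in electronic energy above the minimum at the reactant end of the path at ωB97M-V/def2-TZVP//B3LYP-D3(BJ)/def2-SVP in the gas phase. As for the height, the blind forecast of 60.0 kcal/mol for the barrier in electronic energy above the minimum at the reactant end of the path at B3LYP-D3(BJ)/def2-SVP in the gas phase lies 25.5 kcal/mol under the calculated value.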